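I start with the reactant, `C=[C:8]1O[C:6](O)=[C:5](N)[N:4]1C`. It holds a five-membered ring. C8 carries a methylene group outside the ring and is bonded to the ring oxygen and to N4. N4 carries a methyl group. C5 carries an amino group. C6 carries a hydroxyl group and is bonded to the same ring oxygen as C8.

Now the product, `C=[C:8]1O[C@:6]1(O)/[C:5](N)=[N:4]/C`. C8 and C6 are joined, and both still hold the oxygen, so a three-membered ring is drawn there. N4 has left C8 and keeps its methyl group.

I go through the bonds. C6-C8 forms. N4-C8 breaks. N4-C5 rises to a double bond. C6-C5 drops to a single bond. That is the whole step: `C=[C:8]1O[C:6](O)=[C:5](N)[N:4]1C>>C=[C:8]1O[C@:6]1(O)/[C:5](N)=[N:4]/C`.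

At the saddle point the reacting atoms N4, C5, C6 and C8 form a ring of four atoms.

The saddle point and the minima on both sides were optimised at B3LYP-D3(BJ)/def2-SVP. Every other level is a single point on those structures.

What do I want to know? How high is the barrier at the level of the geometries? What does each other level give for it? What is the reaction energy at each?

I fix the convention: energies are given in electronic energy at B3LYP-D3(BJ)/def2-SVP in the gas phase, unless something else is named, and a barrier is counted from the minimum at the reactant end of the path.

I take the level of the geometries. There the calculation finds a barrier in electronic energy above the minimum at the reactant end of the path at B3LYP-D3(BJ)/def2-SVP in the gas phase that comes to 72.2 kcal/mol. Between the two ends of the path it has a 19.2 kcal/mol reaction energy in electronic energy between the minima at the two ends of the path at B3LYP-D3(BJ)/def2-SVP in the gas phase.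

Next I take the level whose name differs by the dispersion term alone. The single points yield a barrier in electronic energy above the minimum at the reactant end of the path at B3LYP/def2-SVP//B3LYP-D3(BJ)/def2-SVP in the gas phase that comes to 71.4 kcal/mol. As for the shift, in electronic energy in the gas phase, the change from B3LYP-D3(BJ)/def2-SVP to B3LYP/def2-SVP//B3LYP-D3(BJ)/def2-SVP moves the barrier, counted from the minimum at the reactant end of the path, by 0.8 kcal/mol, which counts as about the same. The ends of the path are separated by an 18.3 kcal/mol reaction energy in electronic energy between the minima at the two ends of the path at B3LYP/def2-SVP//B3LYP-D3(BJ)/def2-SVP in the gas phase.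

One level is left, with another name in both parts. For the step it comes with a 16.3 kcal/mol reaction energy in electronic energy between the minima at the two ends of the path at M06-2X/def2-TZVP//B3LYP-D3(BJ)/def2-SVP in the gas phase. For the climb to the saddle point I get a barrier in electronic energy above the minimum at the reactant end of the path at M06-2X/def2-TZVP//B3LYP-D3(BJ)/def2-SVP in the gas phase that comes to 73.2 kcal/mol.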